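I start with what the forecaster could see. It had the two drawn structures, the list of bonds that change, and the shape of the saddle point. It had no energy, no length, no bond order.

The reactant is `CO[C:1](=[CH2:3])[O:8][CH2:7][C:4](C(C)(C)C)=[CH2:5]`. The product is `CO[C:1]([CH2:3][CH2:5][C:4](C(C)(C)C)=[CH2:7])=[O:8]`. I read the drawing. C1 carries a methoxy group, the methylene C3 and the oxygen O8. O8 is joined to C7, C7 to C4, and C4 to the methylene C5. C4 also carries the tert-butyl group. That gives a chain of six atoms, from C3 through C1, O8, C7 and C4 to C5.

What must happen? C3-C5 forms. O8-C7 breaks. C1-O8 rises to a double bond, and so does C7-C4. C3-C1 drops to a single bond, and C4-C5 drops to a single bond as well. The six reacting atoms close a ring at the transition state, and its shape is a boat.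

Now the forecast. The forecaster reasoned that the methoxy group on C1 is a donor. It thought that this donor would steady positive character at C1 while the carbon-oxygen bond to C7 opens. The breaking bond should therefore be stretched a good way at the saddle point. The forming bond should still be long there, in the forecaster's view. The forecaster argued that the boat would cost extra energy over a chair. It expected the tert-butyl group to add a further penalty to that geometry. From these two penalties it guessed its barrier. On the place of the saddle point along the path, the forecaster concluded that it would be central.

I go to the calculation, geometry to begin with. I take the new carbon-carbon bond. The optimised saddle point has C3-C5 at 2.54 Å at the transition state. The forecast of 2.35 Å for C3-C5 came out 0.19 Å too short. For scale, I note the end value: the path finishes with C3-C5 at 1.54 Å at the product end of the path.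

Next the carbon-oxygen bond. The path sets out with O8-C7 at 1.42 Å at the reactant end of the path. At the top I find O8-C7 at 1.92 Å at the transition state. On this distance, the forecast of 2.05 Å for O8-C7 came out 0.13 Å too long, which counts as a hit.

Lengths are one measure. Bond orders are another. A convention is needed here: bond orders are Wiberg bond orders in the IAO basis and charges are IAO charges, at B3LYP-D3(BJ)/def2-SVP. The computed saddle point carries a bond order of 0.24 for C3-C5 at the transition state and a bond order of 0.45 for O8-C7. I turn these into progress. C3-C5 has made 24% of its change in bond order. O8-C7 has made 52% of its change in bond order. As for the sequence, along the path C3-C5 lags behind O8-C7. The four bonds that only change their order come next. On the oxygen side I see a bond order of 1.34 for C1-O8 at the transition state and a bond order of 1.49 for C3-C1. On the allyl side I see a bond order of 1.32 for C7-C4 and a bond order of 1.58 for C4-C5.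

I check the oxygen charge as well. O8 begins with a charge of -0.35 e on O8 at the reactant end of the path. At the top it has a charge of -0.45 e on O8 at the transition state.

How many stages does this take? The path runs in one stage.

Where does the saddle point stand on that path? On average the two forming and breaking bonds stand at 38% of their change in bond order at the transition state. Regarding its position, the blind forecast that the transition state would be central does not hold: this is an early transition state.

Only the energy is left. The convention comes in front of it: energies are given in electronic energy at ωB97M-V/def2-TZVP//B3LYP-D3(BJ)/def2-SVP in the gas phase, unless something else is named, and a barrier is counted from the reactant at its lowest located minimum. The whole step ends with a reaction energy in electronic energy between the separate, relaxed molecules of the two sides at ωB97M-V/def2-TZVP//B3LYP-D3(BJ)/def2-SVP in the gas phase that comes to -35.2 kcal/mol. The climb to the boat comes out as a 30.4 kcal/mol barrier in electronic energy above the reactant at its lowest located minimum at ωB97M-V/def2-TZVP//B3LYP-D3(BJ)/def2-SVP in the gas phase. The blind forecast of 28.0 kcal/mol for the barrier in electronic energy above the reactant at its lowest located minimum at ωB97M-V/def2-TZVP//B3LYP-D3(BJ)/def2-SVP in the gas phase came out 2.4 kcal/mol too low.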